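`C[C:5]1(C)[C:4](=O)[O:1][C@H:8]1c1cccc([N+](=O)[O-])c1`

Two methyl groups sit on C5 and a phenyl ring bearing a nitro group sits on C8 in the step drawn as `C[C:5]1(C)[C:4](=O)[O:1][C@H:8]1c1cccc([N+](=O)[O-])c1>>C[C:5](C)=[CH:8]c1cccc([N+](=O)[O-])c1.O=[C:4]=[O:1]`. The step drawn here, read from left to right, is a loss of carbon dioxide from a beta-lactone ([2+2] cycloreversion to an alkene). The molecule on the left is a lactone whose ring has four members, three carbons and one oxygen. Around that ring the atoms run C4, O1, C8, C5 and back to C4. C4 is the carbonyl carbon: it carries an exocyclic oxygen by a double bond and has single bonds to the ring oxygen O1 and to C5. C5 bears no hydrogen. C8 bears one hydrogen and is the one stereocentre drawn in the lactone. On the aryl ring the nitro group stands meta to C8; its nitrogen is drawn with a formal positive charge and one of its oxygens with a formal negative charge, so the molecule is neutral overall. The right side holds two separate molecules: an alkene with C5 and C8 as its double-bonded carbons, and carbon dioxide, made up of C4, O1 and the former carbonyl oxygen. The C5-C4 bond breaks, and the C8-O1 bond breaks. C5-C8, a single bond in the lactone, rises to a double bond. O1-C4, also single in the lactone, rises to a double bond. The four-membered ring is gone, and the alkene is drawn with no stereocentre at C8. The comparison is of electronic energies in the gas phase; each reaction energy is taken between the separate, relaxed molecules of the two sides; one set of geometries, optimised at B3LYP-D3(BJ)/def2-SVP, serves both levels. This step's reaction energy is -11.2 kcal/mol at B3LYP-D3(BJ)/def2-SVP and -9.6 kcal/mol at ωB97M-V/def2-TZVP, a shift of +1.6 kcal/mol. In this class, with 172 steps counted, shifts run from +0.3 kcal/mol to +1.7 kcal/mol in eight cases of ten, with a median of +1.2 kcal/mol; among those counted, this step lies inside that span. With a further step of this class in hand, add 1.2 kcal/mol to its reaction energy at B3LYP-D3(BJ)/def2-SVP to estimate the one at ωB97M-V/def2-TZVP, with a margin of 0.9 kcal/mol, as far as that span reaches from the median; such a margin covers the move from one level to the other and says nothing of the error left at the second. This step by the rule: -11.2 kcal/mol plus 1.2 kcal/mol comes to -10.0 kcal/mol, against -9.6 kcal/mol at ωB97M-V/def2-TZVP; the difference, 0.4 kcal/mol, is inside the margin.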